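`C/[N+:2]([CH2-:5])=[CH:9]\[C:6](C)=O.Cl[C:3]#[CH:4]>>C[N:2]1[CH2:5][C:3](Cl)=[CH:4][C@@H:9]1[C:6](C)=O`

`C=C/[CH:9]=[N+:2](\C)[CH2-:5].Cl[C:3]#[CH:4]>>C=C[C@@H:9]1[N:2](C)[CH2:5][C:3](Cl)=[CH:4]1`

The pair shown is made of two reactions of a single class: from left to right as drawn, a 1,3-dipolar cycloaddition of an azomethine ylide to an alkyne each time.

The one change between the two drawings is the group on C9: the acetyl member carries an acetyl group there, bound through its carbonyl carbon C6, and the vinyl member carries a vinyl group. On the left-hand side of each reaction stand two molecules. One is the ylide, an open chain of C5, N2 and C9, with a methyl group and a plus charge on N2 and a minus charge on the methylene end C5. The other is chloroacetylene, with chlorine on C3, hydrogen on C4 and a triple bond between them. On the right-hand side stands one neutral molecule, a five-membered ring of N2, C5, C3, C4 and C9. Two new bonds form in each member, C9-C4 and C5-C3. What goes is one bond each from the C4-C3 triple bond and the C9-N2 double bond: C4-C3 is a double bond on the right-hand side, and C9-N2 drops to a single bond. The changed group therefore sits directly on an atom whose bonds change, C9, on the left-hand side. On the right-hand side it stands on that same atom, the ring carbon between N2 and C4.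

One definition serves both members: right-hand side less left-hand side, taken between the separate, relaxed molecules of the two sides; lower means more negative or less positive, and a lower member is named only where the two differ by more than 1.0 kcal/mol; the structures of reactants and products were optimised once, at B3LYP-D3(BJ)/def2-SVP, and both levels use them; neither the kind of energy nor the medium changes: each number is an electronic reaction energy in the gas phase.

For the reaction energy at B3LYP-D3(BJ)/def2-SVP the calculation returns -77.9 kcal/mol for the acetyl member and -84.7 kcal/mol for the vinyl member: the vinyl member is lower in reaction energy by 6.8 kcal/mol.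

The acetyl member's reaction energy at ωB97M-V/def2-TZVP amounts to -82.6 kcal/mol, the vinyl member's to -90.6 kcal/mol: the vinyl member is lower in reaction energy by 8.0 kcal/mol.

Run the vinyl member's reaction forwards and the acetyl member's backwards, on paper: the energy of that exchange is the vinyl member's reaction energy less the acetyl member's.

The shifts from B3LYP-D3(BJ)/def2-SVP to ωB97M-V/def2-TZVP are -4.7 kcal/mol (the acetyl member) and -5.9 kcal/mol (the vinyl member): the difference goes from -6.8 kcal/mol to -8.0 kcal/mol, a change of 1.2 kcal/mol.

In this class, where 545 pairs of 374 reactions are counted, a pair's difference changes by a median of 0.8 kcal/mol, against 3.6 kcal/mol for a reaction energy alone, both as sizes; in eight pairs out of ten the change is 1.9 kcal/mol or less; a lower member is named at B3LYP-D3(BJ)/def2-SVP in 468 pairs; at ωB97M-V/def2-TZVP that member stays lower in 447, gives way in none, and the call is too close in 21; this pair was itself counted.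

If the pair is a new one of this class, the difference at ωB97M-V/def2-TZVP can be put equal to the one at B3LYP-D3(BJ)/def2-SVP, a rule that is off by 1.9 kcal/mol or less eight times out of ten; the lower member stays the lower in 447 of 468 pairs that can be ranked; the 0.8 kcal/mol of a difference compares with 3.6 kcal/mol for a reaction energy on its own: at least double; what is measured is the change of level, not the error of either level.

Carried over unchanged, this pair's difference would be off by 1.2 kcal/mol, within the 1.9 kcal/mol allowed; the vinyl member stays the lower member, at B3LYP-D3(BJ)/def2-SVP and at ωB97M-V/def2-TZVP.

How often such an estimate holds was counted on some computed cases of the class; for further cases it may hold less often.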